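What actually happens to the bonds when `CCO[C@@H:9]1[CH:6]=[CH:4][S:8]1>>CCO/[CH:9]=[CH:6]/[CH:4]=[S:8]` runs from left to right?

Let us take it bond by bond. S8-C9 has to break, and it is the one bond that does. No pair of atoms that is unconnected on the left ends up connected on the right. The drawn pattern of single and double bonds shifts along the remaining chain: S8-C4 rises to a double bond, C6-C9 rises to a double bond, and C4-C6 drops to a single bond. As drawn, from left to right, this step is a four-electron ring opening of a 2H-thiete.

Now look at what sits on those atoms. The reactant is a four-membered ring of one sulfur and three carbons. C9 is bonded to sulfur and also carries the ethoxy group, through its oxygen, and one hydrogen. C4 and C6 carry one hydrogen each. The product is an open chain with the ethoxy group at one end and sulfur at the other.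

With that in mind, how stretched is S8-C9 at the transition state? The optimised structures take us from an S8-C9 distance of 1.97 Å at the reactant end of the path to an S8-C9 distance of 2.49 Å at the transition state.

A distance is one measure of a bond, and bond order is another. The charges are IAO charges and the bond orders are of Wiberg's kind, in the IAO basis, at B3LYP-D3(BJ)/def2-SVP. How much of the breaking bond is left at the saddle point? The calculation has an S8-C9 bond order of 0.47 at the transition state, and S8-C9 has made 52% of its change in bond order. And where do the neighbouring bonds stand? They come with an S8-C4 bond order of 1.32, a C6-C9 bond order of 1.17 and a C4-C6 bond order of 1.63.

Where does that place the saddle point between the two ends, and do the bonds shift in a single sweep or in separate stages? The transition state is central, and along the path the bonds change in one stage.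

You may also ask which end of the breaking bond takes up electrons as the two atoms part. For sulfur, compare 0.01 e on S8 at the reactant end of the path with -0.17 e on S8 at the transition state. For the carbon bearing the ethoxy group, compare 0.07 e on C9 at the reactant end of the path with 0.17 e on C9 at the transition state.

That leaves the energy: how high is the climb, and where does the step end? The setting, unless another is named: electronic energy, ωB97M-V/def2-TZVP//B3LYP-D3(BJ)/def2-SVP, the gas phase, with a barrier measured from the reactant at its lowest located minimum. The calculation gives a barrier of 12.1 kcal/mol at ωB97M-V/def2-TZVP//B3LYP-D3(BJ)/def2-SVP in the gas phase, in electronic energy, above the reactant at its lowest located minimum. The step closes with a -11.6 kcal/mol reaction energy at ωB97M-V/def2-TZVP//B3LYP-D3(BJ)/def2-SVP in the gas phase, in electronic energy, between the reactant and the product, each at its lowest located minimum.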